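What does the drawing itself tell us? Take the step as drawn: `CC/[N:3]=[CH:7]/[N:2](C)[C:9](C)=O>>CC[N:3](/[CH:7]=[N:2]/C)[C:9](C)=O`. On the left, N3 carries an ethyl group and a double bond to C7, a carbon that bears one hydrogen. N2, the other neighbour of C7, carries a methyl group and the acetyl group, whose carbonyl carbon is C9. The step drawn here, read from left to right, is a 1,3-shift of an acyl group between the two nitrogens of an amidine. Going from left to right, C9-N3 forms and C9-N2 breaks, while N2-C7 rises to a double bond and C7-N3 drops to a single bond.

That much the structures settle. What do they leave open? How high is the climb between the two ends, and is "the barrier" one number or several? Does it move with the kind of energy, or with the level? A sceptic asks what is being counted. Unless something else is named, an energy here is an electronic energy at ωB97M-V/def2-TZVP on geometries from B3LYP-D3(BJ)/def2-SVP in the gas phase, and a barrier is counted from the reactant at its lowest located minimum. On that count, the step has a 41.6 kcal/mol barrier in electronic energy above the reactant at its lowest located minimum at ωB97M-V/def2-TZVP//B3LYP-D3(BJ)/def2-SVP in the gas phase.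

Is bare electronic energy the right quantity to quote? Zero-point energy comes next, and the step then shows a 39.8 kcal/mol barrier in electronic energy with zero-point energy above the reactant at its lowest located minimum at ωB97M-V/def2-TZVP//B3LYP-D3(BJ)/def2-SVP in the gas phase. Going from electronic energy to electronic energy with zero-point energy at B3LYP-D3(BJ)/def2-SVP in the gas phase lowers the barrier, counted from the reactant at its lowest located minimum, by 1.8 kcal/mol. What does enthalpy give? The calculation arrives at a 39.7 kcal/mol barrier in enthalpy above the reactant at its lowest located minimum at ωB97M-V/def2-TZVP//B3LYP-D3(BJ)/def2-SVP in the gas phase. Going from electronic energy to enthalpy at B3LYP-D3(BJ)/def2-SVP in the gas phase lowers the barrier, counted from the reactant at its lowest located minimum, by 1.9 kcal/mol.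

The free energy of activation is the difference in free energy between the saddle point and the reactant, the quantity that enters the rate of a step. What does it come to here? The step carries a 40.0 kcal/mol barrier in free energy (harmonic, 1 atm) above the reactant at its lowest located minimum at ωB97M-V/def2-TZVP//B3LYP-D3(BJ)/def2-SVP in the gas phase. Going from electronic energy to free energy (harmonic, 1 atm) at B3LYP-D3(BJ)/def2-SVP in the gas phase lowers the barrier, counted from the reactant at its lowest located minimum, by 1.6 kcal/mol. Does the handling of the low modes touch that figure? The step now has a 40.0 kcal/mol barrier in free energy (low modes after Grimme, 1 atm) above the reactant at its lowest located minimum at ωB97M-V/def2-TZVP//B3LYP-D3(BJ)/def2-SVP in the gas phase. And the standard state? The harmonic treatment brings a 40.0 kcal/mol barrier in free energy (harmonic, 1 M) above the reactant at its lowest located minimum at ωB97M-V/def2-TZVP//B3LYP-D3(BJ)/def2-SVP in the gas phase. The low-mode treatment brings a 40.0 kcal/mol barrier in free energy (low modes after Grimme, 1 M) above the reactant at its lowest located minimum at ωB97M-V/def2-TZVP//B3LYP-D3(BJ)/def2-SVP in the gas phase.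

What happens when only the method for the energies is exchanged, on the same geometries? Keeping the structures of the saddle point and of the minima on both sides as B3LYP-D3(BJ)/def2-SVP gave them, the barrier in electronic energy above the reactant at its lowest located minimum in the gas phase is 40.8 kcal/mol at B3LYP-D3(BJ)/def2-SVP, 42.9 kcal/mol at M06-2X/6-311+G(d,p), 43.4 kcal/mol at M06-2X/def2-TZVP, 41.4 kcal/mol at ωB97X-D/def2-TZVP and 41.6 kcal/mol at ωB97M-V/def2-TZVP. Each shift needs its reference, the level that made the geometries. In electronic energy in the gas phase, the change from B3LYP-D3(BJ)/def2-SVP to M06-2X/6-311+G(d,p)//B3LYP-D3(BJ)/def2-SVP raises the barrier, counted from the reactant at its lowest located minimum, by 2.1 kcal/mol. In electronic energy in the gas phase, the change from B3LYP-D3(BJ)/def2-SVP to M06-2X/def2-TZVP//B3LYP-D3(BJ)/def2-SVP raises the barrier, counted from the reactant at its lowest located minimum, by 2.6 kcal/mol. In electronic energy in the gas phase, the change from B3LYP-D3(BJ)/def2-SVP to ωB97X-D/def2-TZVP//B3LYP-D3(BJ)/def2-SVP moves the barrier, counted from the reactant at its lowest located minimum, by 0.6 kcal/mol, which counts as about the same.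

Where does the step lead, once the saddle point is crossed? The path ends with a reaction energy in electronic energy between the minima at the two ends of the path at B3LYP-D3(BJ)/def2-SVP in the gas phase that comes to -0.5 kcal/mol. The step also shows a reaction energy in electronic energy between the minima at the two ends of the path at ωB97M-V/def2-TZVP//B3LYP-D3(BJ)/def2-SVP in the gas phase that comes to -0.3 kcal/mol.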